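Question: for the step `C[C:4]([O:7][C@@H:2](c1ccco1)[CH:3]=[CH2:6])=[NH:8]>>C[C:4](=[O:7])[NH:8][CH2:6]/[CH:3]=[CH:2]\c1ccco1`, what barrier does each level of theory give on the same optimised geometries, and by how much does each barrier differ from the one at the level of those geometries?

C2 carries a furan ring and O7, and its neighbour C3 is joined by a double bond to C6, a terminal methylene carbon. O7 links C2 to C4, which bears a methyl group and a double bond to N8, a nitrogen with one hydrogen. Across the arrow, N8-C6 forms and O7-C2 breaks. C4-O7 rises to a double bond, and C2-C3 rises to a double bond. N8-C4 drops to a single bond, and C3-C6 drops to a single bond. The furan ring stays on C2, and the methyl group stays on C4.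

The step drawn here, read from left to right, is a [3,3]-sigmatropic rearrangement of an allylic imidate to an amide (the Overman type).

The geometries come from B3LYP-D3(BJ)/def2-SVP: the saddle point and the minima on both sides were optimised there, in the gas phase, and every other level is a single point on those geometries. At the saddle point the reacting atoms form a ring of six atoms, a chair. What barrier does each level give? What reaction energy? And how far does each single point lie from the level of the optimisation?

Unless the sentence names something else, read every energy as electronic energy at B3LYP-D3(BJ)/def2-SVP in the gas phase and every barrier as measured from the reactant at its lowest located minimum.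

The optimisation itself yields a 30.5 kcal/mol barrier above the reactant at its lowest located minimum, in electronic energy at B3LYP-D3(BJ)/def2-SVP in the gas phase. The first single point gives a 33.0 kcal/mol barrier above the reactant at its lowest located minimum, in electronic energy at B3LYP/6-31G(d)//B3LYP-D3(BJ)/def2-SVP in the gas phase. A change of basis set brings a 34.3 kcal/mol barrier above the reactant at its lowest located minimum, in electronic energy at B3LYP/def2-SVP//B3LYP-D3(BJ)/def2-SVP in the gas phase. A change of functional on the earlier basis set brings a 39.6 kcal/mol barrier above the reactant at its lowest located minimum, in electronic energy at M06-2X/6-31G(d)//B3LYP-D3(BJ)/def2-SVP in the gas phase. Another change of basis set gives a 39.8 kcal/mol barrier above the reactant at its lowest located minimum, in electronic energy at M06-2X/def2-TZVP//B3LYP-D3(BJ)/def2-SVP in the gas phase.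

How do the two ends of the step lie to each other? The optimisation itself yields a reaction energy of -26.5 kcal/mol between the reactant and the product, each at its lowest located minimum, in electronic energy at B3LYP-D3(BJ)/def2-SVP in the gas phase. The first single point gives a reaction energy of -24.8 kcal/mol between the reactant and the product, each at its lowest located minimum, in electronic energy at B3LYP/6-31G(d)//B3LYP-D3(BJ)/def2-SVP in the gas phase. The second comes to a reaction energy of -26.3 kcal/mol between the reactant and the product, each at its lowest located minimum, in electronic energy at B3LYP/def2-SVP//B3LYP-D3(BJ)/def2-SVP in the gas phase. The third brings a reaction energy of -22.3 kcal/mol between the reactant and the product, each at its lowest located minimum, in electronic energy at M06-2X/6-31G(d)//B3LYP-D3(BJ)/def2-SVP in the gas phase. The fourth gives a reaction energy of -21.4 kcal/mol between the reactant and the product, each at its lowest located minimum, in electronic energy at M06-2X/def2-TZVP//B3LYP-D3(BJ)/def2-SVP in the gas phase.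

Last come the shifts of the barrier, with the single points in the same order. For the first single point, set against B3LYP-D3(BJ)/def2-SVP, B3LYP/6-31G(d)//B3LYP-D3(BJ)/def2-SVP raises the barrier, counted from the reactant at its lowest located minimum, by 2.5 kcal/mol; both barriers are in electronic energy in the gas phase. For the second, set against B3LYP-D3(BJ)/def2-SVP, B3LYP/def2-SVP//B3LYP-D3(BJ)/def2-SVP raises the barrier, counted from the reactant at its lowest located minimum, by 3.8 kcal/mol; both barriers are in electronic energy in the gas phase. For the third, set against B3LYP-D3(BJ)/def2-SVP, M06-2X/6-31G(d)//B3LYP-D3(BJ)/def2-SVP raises the barrier, counted from the reactant at its lowest located minimum, by 9.1 kcal/mol; both barriers are in electronic energy in the gas phase. For the fourth, set against B3LYP-D3(BJ)/def2-SVP, M06-2X/def2-TZVP//B3LYP-D3(BJ)/def2-SVP raises the barrier, counted from the reactant at its lowest located minimum, by 9.3 kcal/mol; both barriers are in electronic energy in the gas phase.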